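The bonds to be made and broken stand in the drawn reaction `C[CH2:1][OH:8].COC(OC)[C:4](C(F)(F)F)=[O:6]>>C[CH:1]=[O:8].COC(OC)[C@H:4](C(F)(F)F)[OH:6]`: H1-C4 and H8-O6 form, while H1-C1 and O8-H8 break. H1 leaves C1 and ends on C4; H8 leaves O8 and ends on O6. Both hydrogens come from the carbon-oxygen unit of the alcohol, and both arrive at the carbonyl group of the ketone. C1-O8 rises to a double bond, and C4-O6 drops to a single bond. The alcohol thereby becomes an aldehyde, and the ketone becomes a secondary alcohol. C1 keeps its methyl group. C4 keeps the trifluoromethyl group and the carbon with two methoxy groups; in the product it also bears H1 and the hydroxyl oxygen O6, which makes four different substituents, and the drawing gives C4 a defined configuration.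

As drawn, from left to right, this step is an uncatalysed transfer of two hydrogens from an alcohol to a carbonyl group.

The saddle point of this step and the minima on both sides of it were optimised at B3LYP-D3(BJ)/def2-SVP in gas phase, the geometry's own level. Every other level named below is a single point on those geometries. How high is the barrier at the level of the geometry? What becomes of that number when only the level of the energy changes? Which way does each change of level go, and by how much? For the energies, unless the sentence names something else, read every energy as electronic energy at B3LYP-D3(BJ)/def2-SVP in the gas phase and every barrier as measured from the separated molecules.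

Take the basis set first, with the functional kept: from B3LYP-D3(BJ)/def2-SVP to B3LYP-D3(BJ)/def2-TZVP//B3LYP-D3(BJ)/def2-SVP the barrier, counted from the separated molecules, rises by 7.6 kcal/mol; both barriers are in electronic energy in the gas phase. The next level changes the name of the functional as well as the basis set: from B3LYP-D3(BJ)/def2-SVP to B3LYP/6-31G(d)//B3LYP-D3(BJ)/def2-SVP the barrier, counted from the separated molecules, rises by 10.6 kcal/mol; both barriers are in electronic energy in the gas phase. In the third case the basis set stays as it was and a different functional takes over: from B3LYP-D3(BJ)/def2-SVP to ωB97X-D/def2-SVP//B3LYP-D3(BJ)/def2-SVP the barrier, counted from the separated molecules, rises by 3.4 kcal/mol; both barriers are in electronic energy in the gas phase.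

Now the barriers themselves, in that order of levels. The calculation starts from a barrier that comes to 9.6 kcal/mol above the separated molecules, in electronic energy at B3LYP-D3(BJ)/def2-SVP in the gas phase. The first of the single points gives a barrier that comes to 17.2 kcal/mol above the separated molecules, in electronic energy at B3LYP-D3(BJ)/def2-TZVP//B3LYP-D3(BJ)/def2-SVP in the gas phase. The second brings a barrier that comes to 20.2 kcal/mol above the separated molecules, in electronic energy at B3LYP/6-31G(d)//B3LYP-D3(BJ)/def2-SVP in the gas phase. The third brings a barrier that comes to 13.0 kcal/mol above the separated molecules, in electronic energy at ωB97X-D/def2-SVP//B3LYP-D3(BJ)/def2-SVP in the gas phase.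

What separates the two sides of the step, the relaxed aldehyde and secondary alcohol from the relaxed alcohol and ketone? The level of the geometry yields a reaction energy of -10.8 kcal/mol between the separate, relaxed molecules of the two sides, in electronic energy at B3LYP-D3(BJ)/def2-SVP in the gas phase. The first single point yields a reaction energy of -10.0 kcal/mol between the separate, relaxed molecules of the two sides, in electronic energy at B3LYP-D3(BJ)/def2-TZVP//B3LYP-D3(BJ)/def2-SVP in the gas phase. The second yields a reaction energy of -9.2 kcal/mol between the separate, relaxed molecules of the two sides, in electronic energy at B3LYP/6-31G(d)//B3LYP-D3(BJ)/def2-SVP in the gas phase. The third yields a reaction energy of -11.4 kcal/mol between the separate, relaxed molecules of the two sides, in electronic energy at ωB97X-D/def2-SVP//B3LYP-D3(BJ)/def2-SVP in the gas phase.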